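How much does the barrier of this step differ between two kinds of calculation, and what do I allow for on a next step of the same class?

Let us begin with what sits on the reacting atoms in `CC[CH2:1]C[CH2:4][OH:2]>>CC[CH:1]1C[CH2:4]1.[OH2:2]`: C4 bears the hydroxyl group of a primary alcohol, a straight chain of five carbons, and C1 bears an ethyl group. The class of this step gathers steps that start from one molecule, drawn from two public data sets and recomputed alike, in each of which, as here, a carbon-carbon bond forms, a hydrogen-oxygen bond forms, a carbon-hydrogen bond breaks and a carbon-oxygen bond breaks. Membership goes by the changing bonds and by which of them share an atom, not by what else the molecule bears; the largest member has 10 non-hydrogen atoms.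

Now to the atoms themselves. C4 stands at the end of the chain and bears two hydrogens beside O2. C1 holds H1 and one other hydrogen, and a single methylene group links it to C4. The C4-O2 bond breaks and the C1-H1 bond breaks. The C4-C1 bond forms, and the O2-H1 bond forms. At the saddle point, C1, C4, O2 and H1 make up a ring of four atoms. New in the products are the three-membered carbon ring of ethylcyclopropane, made of C1, C4 and the methylene carbon between them, and a water molecule, in which O2 bears the former H1 beside its own hydrogen.

The geometries come from B3LYP-D3(BJ)/def2-SVP; the barriers, electronic energies in the gas phase, count from the minimum at the reactant end of the path. From B3LYP/def2-SVP to B3LYP-D3(BJ)/def2-SVP this step's barrier goes from 98.2 kcal/mol to 97.2 kcal/mol: by -1.0 kcal/mol. That move has a median of -0.8 kcal/mol in its class (37 steps computed alike) and runs from -1.6 kcal/mol to -0.3 kcal/mol in eight of ten: this step lies inside that span. For a next step computed alike expect the barrier at B3LYP-D3(BJ)/def2-SVP within 0.8 kcal/mol of its barrier at B3LYP/def2-SVP plus the class's median: it held in eight of ten or more of these steps. This step itself: 98.2 kcal/mol at B3LYP/def2-SVP against 97.2 kcal/mol at B3LYP-D3(BJ)/def2-SVP, 1.0 kcal/mol apart; with the median added 97.4 kcal/mol, 0.2 kcal/mol apart: within the allowance. This step belongs to the 37 steps counted.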